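On seeing `C[C@@:4]1([C:1]#[N:9])CO1` beside `[C-:1]#[N+:9][C@:4]1(C)CO1`, the forecaster pictured the cyano group staying whole and swinging round on the carbon that holds it. What has to be known before that thought is worth anything? The bookkeeping, to begin with, and that can be read from the drawing. C4 is a ring atom of the three-membered oxygen ring and also carries a methyl group. C4-C1 breaks. C4-N9 forms. The labelled reaction is `C[C@@:4]1([C:1]#[N:9])CO1>>C[C@@:4]1([N+:9]#[C-:1])CO1`, and the three reacting atoms C4, C1 and N9 make up a ring of three atoms at the saddle point.

What would such a saddle point look like? The forecaster pictured the migrating group lying side-on to C4, and it thought that both of its atoms would sit at partial-bond distances. The forecaster reasoned that C4 would take on the character of an incipient cation paired with an anionic migrating group. It reasoned that whatever steadies positive charge on C4 should ease the shift. The methyl group and the lone pair of the ring oxygen were expected to help. The forecaster argued that the small ring should limit how well the oxygen can donate, and it thought that the inductive pull of that oxygen would work against the help. The barrier was still expected to be high, since the forecaster held that the starting nitrile should be the much more stable isomer.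

Where along the way would the saddle point lie? The forecaster reasoned that a product lying above the reactant should push the transition state toward the product side. It expected the breaking bond to be stretched further than the forming bond, with both away from their normal values, and it guessed a late transition state.

Now the questions can be put to the calculation, geometry before energy. How long are the two bonds at their resting ends? The calculation gives C4-C1 at 1.46 Å at the reactant end of the path, and it gives C4-N9 at 1.41 Å at the product end of the path. How long are they at the top? The saddle point shows 1.85 Å for C4-N9 and 1.81 Å for C4-C1 at the transition state. The guess that the breaking bond would be stretched further than the forming bond does not hold for this structure. Is it a true saddle point? The calculation finds a single imaginary frequency of 433i cm-1, and in that motion C4-N9 makes up 53% of the stretching of the two forming and breaking bonds in the imaginary mode.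

Lengths alone do not say how much bonding is left. A convention is needed here: bond orders are Wiberg bond orders in the IAO basis and charges are IAO charges, at B3LYP-D3(BJ)/def2-SVP. The calculation then gives a C4-C1 bond order of 0.49 at the transition state and a C4-N9 bond order of 0.40. As for the position of the whole, on average the two forming and breaking bonds stand at 46% of their change in bond order. As for the course of events, along the path the bonds change in one stage.

Does charge gather on C4? The calculation assigns a charge of 0.18 e on C4 at the reactant end of the path, and then a charge of 0.32 e on C4 at the transition state. For the migrating carbon it assigns a charge of 0.11 e on C1 at the reactant end of the path, and then a charge of -0.08 e on C1 at the transition state.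

Only now does the height matter, and it needs its own convention: the level is ωB97M-V/def2-TZVP//B3LYP-D3(BJ)/def2-SVP in the gas phase and the energies are given in electronic energy, unless something else is named; a barrier is counted from the minimum at the reactant end of the path. The calculation gives a barrier of 54.3 kcal/mol in electronic energy above the minimum at the reactant end of the path at ωB97M-V/def2-TZVP//B3LYP-D3(BJ)/def2-SVP in the gas phase. For the two ends it gives a reaction energy of 16.5 kcal/mol in electronic energy between the minima at the two ends of the path at ωB97M-V/def2-TZVP//B3LYP-D3(BJ)/def2-SVP in the gas phase.

The guesses can be taken one at a time. On the height: the blind forecast of 54.0 kcal/mol for the barrier in electronic energy above the minimum at the reactant end of the path at ωB97M-V/def2-TZVP//B3LYP-D3(BJ)/def2-SVP in the gas phase came out 0.3 kcal/mol too low, which counts as a hit. On the forming bond: the blind forecast of 1.85 Å for C4-N9 at the transition state came out exactly right, which counts as a hit. On the breaking bond: the forecast of 1.95 Å for C4-C1 came out 0.14 Å too long, which counts as a hit. On the place of the saddle point along the path: the blind forecast that the transition state would be late does not hold: this is a central transition state.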